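Let us start with what the drawing tells us. One partner is the azide `C=C[N:2]=[N+:4]=[N-:3]`: three nitrogens in a row, N2, N4, N3, with a vinyl group on N2 and nothing at all on N3, the terminal atom. The other partner is the alkene `COC[CH:8]=[CH2:5]`. Its double bond runs between C8 and C5. C8 carries a methoxymethyl group, which puts the ether oxygen one carbon away from the double bond, and C5 is a plain methylene end.

The azide can lay its two outer nitrogens across the double bond, and the alkene can be turned either way round when that happens. That is our fork. In the substituted carbon at substituted nitrogen path, N2-C8 forms and N3-C5 forms, and we reach `C=C[N:2]1[N:4]=[N:3][CH2:5][C@@H:8]1COC`, where the vinyl group and the methoxymethyl group sit on neighbouring ring atoms. In the substituted carbon at terminal nitrogen path, N2-C5 forms and N3-C8 forms, and we reach `C=C[N:2]1[CH2:5][C@@H:8](COC)[N:3]=[N:4]1`, where the methylene carbon stands between the two substituted positions. In each path the reacting atoms form a ring of five atoms at the transition state, and the C8-C5 and N2-N4 double bonds drop to single bonds in the product.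

What would we say with only the marker in hand? A forecaster who saw nothing but the structures reasoned that the ether oxygen would act only weakly on the double bond. It reasoned that the filled orbital of the alkene should meet the empty orbital of the azide. The forecaster thought that the alkene's orbital would weigh most on the unsubstituted carbon and that the azide's would weigh most on the terminal nitrogen. The vinyl group was expected to push the azide further in that direction. The forecaster argued that placing the two substituents side by side would count against this orientation, but it thought that the orbital matching should outweigh that by a small margin. The forecaster expected that the substituted carbon at substituted nitrogen path would have the lower barrier.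

Before any energy goes on the board we fix our convention: the level is ωB97M-V/def2-TZVP//B3LYP-D3(BJ)/def2-SVP in the gas phase and the energies are given in electronic energy, unless something else is named; a barrier is counted from the separated molecules. On the question of the two barriers, the blind forecast that the substituted carbon at substituted nitrogen path would have the lower barrier does not hold: the barrier in electronic energy above the separated molecules at ωB97M-V/def2-TZVP//B3LYP-D3(BJ)/def2-SVP in the gas phase on the substituted carbon at substituted nitrogen path, 20.6 kcal/mol, and that on the substituted carbon at terminal nitrogen path, 20.0 kcal/mol, are about the same.

Now we walk each path up to its saddle point and look at the forming bonds. Where C8 meets N2, the optimised structure has lengths of 2.18 Å for N2-C8 and 2.13 Å for N3-C5 at the transition state of the substituted carbon at substituted nitrogen path. Within that structure, N3-C5 at the transition state of the substituted carbon at substituted nitrogen path, 2.13 Å, is shorter than N2-C8, 2.18 Å. Then we turn the alkene round. There, N2-C5 at the transition state of the substituted carbon at terminal nitrogen path, 2.16 Å, and N3-C8, 2.14 Å, are about the same. As for where along the way these saddle points lie, the transition state is early in both paths.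

What about the charges? A word on definitions: bond orders are Wiberg bond orders in the IAO basis and charges are IAO charges, at B3LYP-D3(BJ)/def2-SVP. On the azide side, the two paths are about the same in the charge on N2 and the charge on N3, all at the transition state. The alkene carbons are where we look next. With C8 at the substituted nitrogen we find a charge of -0.10 e on C8 at the transition state of the substituted carbon at substituted nitrogen path and a charge of -0.28 e on C5. With C8 at the terminal nitrogen we find a charge of -0.15 e on C8 at the transition state of the substituted carbon at terminal nitrogen path and a charge of -0.24 e on C5.

How do the two products sit relative to the starting molecules? In the calculation, the reaction energy in electronic energy between the separate, relaxed molecules of the two sides at ωB97M-V/def2-TZVP//B3LYP-D3(BJ)/def2-SVP in the gas phase on the substituted carbon at substituted nitrogen path, -34.3 kcal/mol, and that on the substituted carbon at terminal nitrogen path, -35.2 kcal/mol, are about the same.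

We can also ask what the barriers look like at the level of the geometries themselves: the barrier in electronic energy above the separated molecules at B3LYP-D3(BJ)/def2-SVP in the gas phase on the substituted carbon at substituted nitrogen path, 14.3 kcal/mol, and that on the substituted carbon at terminal nitrogen path, 13.5 kcal/mol, are about the same.

That brings us back to the fork itself. Written as a gap, the barrier in electronic energy above the separated molecules at ωB97M-V/def2-TZVP//B3LYP-D3(BJ)/def2-SVP in the gas phase of the substituted carbon at terminal nitrogen path and that of the substituted carbon at substituted nitrogen path lie 0.6 kcal/mol apart, which counts as about the same. For the verdict on the board, the substituted carbon at terminal nitrogen path and the substituted carbon at substituted nitrogen path lie too close to name a winner.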